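Let us begin with what the forecaster could see, and what it could not. It had the structures, the bonds that change, the level and the medium in front of it, and it had no number from the calculation. Put yourself in that seat. Here is the step as drawn: `Fc1cc(F)cc([C@H:9]([CH:2]=[CH2:8])[O:1][C:4](C(F)(F)F)=[NH:3])c1>>Fc1cc(F)cc(/[CH:9]=[CH:2]\[CH2:8][NH:3][C:4](C(F)(F)F)=[O:1])c1`.

As drawn, from left to right, this step is a [3,3]-sigmatropic rearrangement of an allylic imidate to an amide (the Overman type).

What can you read off the drawing? On the left, C9 carries the difluorophenyl ring, O1 and C2, and C2 is double-bonded to C8 at the end of the chain. O1 is joined to C4, and C4 carries the trifluoromethyl group and a double bond to N3. Follow the labels round and you pass O1, C4, N3, C8, C2 and C9, and from C9 you are back at O1.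

Which bonds must change? N3-C8 forms and O1-C9 breaks. Meanwhile C4-O1 rises to a double bond, N3-C4 drops to a single bond, C9-C2 rises to a double bond, and C2-C8 drops to a single bond. On the right you see an amide with N3 on C8, and a cis double bond between C9 and C2 as drawn.

How would somebody reason from this drawing alone? The forecaster reasoned that the trifluoromethyl group on C4 would pull electron density away from N3. It reasoned that N3 would then be a weaker nucleophile toward C8. It thought that the difluorophenyl ring would stabilise positive charge building at C9 as O1-C9 stretched. The forecaster argued that the cleavage of O1-C9 would be advanced while the formation of N3-C8 would lag. That balance should give a central transition state overall, with a long N3-C8 distance and a stretched O1-C9 distance. The forecaster judged that reaching the cis alkene would force the aryl group on C9 into a costly position. That cost should push the guessed barrier upward.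

Now leave the drawing and turn to the calculation, beginning with the saddle point. The calculation finds a single imaginary frequency of 338i cm-1 there. The reacting atoms form a ring of six atoms, in a chair. What does the motion across the saddle look like? N3-C8 makes up 52% of the stretching of the two forming and breaking bonds in the imaginary mode, and O1-C9 makes up 48% of the stretching of the two forming and breaking bonds in the imaginary mode.

Take the forming bond next. It ends as N3-C8 at 1.45 Å at the product end of the path, and the optimised saddle point has N3-C8 at 2.30 Å at the transition state. The forecast of 2.30 Å for N3-C8 came out exactly right, which counts as a hit.

And the breaking bond? It starts as O1-C9 at 1.45 Å at the reactant end of the path, and the saddle point has O1-C9 at 2.04 Å at the transition state. The forecast of 2.10 Å for O1-C9 came out 0.06 Å too long, which counts as a hit.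

Distances are one measure, so how far has each bond come in electronic terms? By bond order is meant the Wiberg bond order in the IAO basis, by charge the IAO charge, at B3LYP-D3(BJ)/def2-SVP. The saddle point has N3-C8 with a bond order of 0.25 at the transition state and O1-C9 with a bond order of 0.33. N3-C8 stands at 25% of its change in bond order, and O1-C9 stands at 63% of its change in bond order. On average the two forming and breaking bonds stand at 44% of their change in bond order. The blind forecast that the transition state would be central holds: the transition state is central. Along the path the bonds change in one stage, and along the path O1-C9 changes before N3-C8.

What of the other bonds in the ring? Around C4 the structure has C4-O1 with a bond order of 1.38 at the transition state and N3-C4 with a bond order of 1.57. Along the carbon chain it has C9-C2 with a bond order of 1.35 and C2-C8 with a bond order of 1.58.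

That leaves the energies. For these, here the level is ωB97M-V/def2-TZVP//B3LYP-D3(BJ)/def2-SVP in the gas phase, energies are told in free energy (harmonic, 1 M) and a barrier is measured from the reactant at its lowest located minimum, save where something else is named. Across the whole step the calculation has a -16.3 kcal/mol reaction energy in free energy (harmonic, 1 M) between the reactant and the product, each at its lowest located minimum at ωB97M-V/def2-TZVP//B3LYP-D3(BJ)/def2-SVP in the gas phase.

What does a surrounding medium do to the climb? The barrier, counted from the reactant at its lowest located minimum, falls by 1.6 kcal/mol on the way from the gas phase into the SMD (solvation model based on density) continuum model of toluene, at B3LYP-D3(BJ)/def2-SVP, in electronic energy. The barrier, counted from the reactant at its lowest located minimum, falls by 2.9 kcal/mol on the way from the gas phase into the SMD (solvation model based on density) continuum model of acetonitrile, at B3LYP-D3(BJ)/def2-SVP, in electronic energy.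

And how high is the climb in the gas phase, from one functional to the next? Keeping the structures of the saddle point and of the minima on both sides as B3LYP-D3(BJ)/def2-SVP gave them, the barrier in free energy (harmonic, 1 M) above the reactant at its lowest located minimum in the gas phase is 30.9 kcal/mol at B3LYP-D3(BJ)/def2-SVP, 39.0 kcal/mol at M06-2X/def2-TZVP, 36.1 kcal/mol at ωB97X-D/6-311+G(d,p), 37.7 kcal/mol at ωB97X-D/def2-TZVP and 37.5 kcal/mol at ωB97M-V/def2-TZVP. The blind forecast of 27.0 kcal/mol for the barrier in free energy (harmonic, 1 M) above the reactant at its lowest located minimum at ωB97M-V/def2-TZVP//B3LYP-D3(BJ)/def2-SVP in the gas phase came out 10.5 kcal/mol too low.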